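Here is the drawing: `FC(F)[C:4](CCCC/[CH:9]=[CH:5]/[CH:7]=[CH2:6])=[CH2:1]>>FC(F)[C@@:4]12CCCC[C@H:9]1[CH:5]=[CH:7][CH2:6][CH2:1]2`. Start with what hangs on the carbons that react. C4 carries a difluoromethyl group, a carbon with two fluorines and one hydrogen, and it also carries the end of a chain of four methylene groups. C4 has no hydrogen of its own. Its double-bond partner C1 is a bare methylene end, with nothing on it but two hydrogens. The same chain runs on to C9, which holds one hydrogen. C9 is the inner end of a run of four carbons, C9, C5, C7 and C6, drawn with double bonds at C5-C9 and C6-C7 and a single bond at C7-C5. C5 and C7 each carry one hydrogen and no other group, and C6 is a second methylene end. So one open-chain molecule holds both reacting parts, with the four methylene groups between them.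

The step drawn here, read from left to right, is an intramolecular Diels-Alder reaction.

Now follow the atoms across the arrow. C6-C1 is a new bond, joining the two methylene ends. C9-C4 is the other new bond, joining the two carbons that hold the chain. Two bonds form, and no bond breaks outright. In the same step C1-C4 drops to a single bond, C5-C9 drops to a single bond and C6-C7 drops to a single bond, while C7-C5 rises to a double bond. The product, `FC(F)[C@:4]12[CH2:1][CH2:6][CH:7]=[CH:5][C@@H:9]1CCCC2`, has the same atoms as the starting material and two six-membered rings that share the bond between C9 and C4. One ring runs through C1, C4, C9, C5, C7 and C6 and holds the remaining double bond, at C7-C5. The other ring is made of C4, C9 and the four methylene groups of the chain. C4 now has four carbon neighbours: the difluoromethyl carbon, C1, C9 and the end of the chain. C9 has three carbon neighbours and keeps its hydrogen. The difluoromethyl group stays on C4 with both its fluorines in place, and the chain takes no part in the bond changes.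

Counted from the minimum at the reactant end of the path, the energies are electronic, at B3LYP-D3(BJ)/def2-SVP in the gas phase; how far a bond has come is measured by the share made of its change in Wiberg bond order from end to end of the path. This step's barrier is 18.4 kcal/mol and its reaction energy -34.6 kcal/mol. At the saddle point C6-C1 measures 2.19 Å (bond order 0.39) and C9-C4 measures 2.36 Å (bond order 0.29). There the two forming bonds have come 35% of their way on the mean; in its class, 166 steps computed alike, the median is 35% and eight of ten lie between 33% and 38%: this step lies inside that span. Cut in two at their median reaction energy, -36.3 kcal/mol, these steps part so: the more downhill half has its saddle points at a median of 34%, the other half at 37%: in this class the bonds have come less far at the saddle points of the more downhill steps; this step is of the less downhill half. Three classes, computed alike and ordered by their median reaction energies, each with that median and, behind it, the median of how far the bonds have come at its saddle points: this step's class, 166 steps: -36.3 kcal/mol, 35%; a [2+2] cycloaddition of two ketenes to a cyclobutane-1,3-dione, 68 steps: -27.8 kcal/mol, 39%; a Chugaev elimination, 42 steps: +2.6 kcal/mol, 45%. In this step's class the bonds have come within 3 points of the class's median in eight of ten or more of the steps: so much to allow for on a next step of the class; less far the more downhill that next step is.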